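`COc1cccc(-c2cccc[n:4]2)c1.[CH2:5]1[O:2][O:3]1`

One bond has to be made, N4-O2, and two have to be broken, O2-O3 and O2-C5, in the reaction `COc1cccc(-c2cccc[n:4]2)c1.[CH2:5]1[O:2][O:3]1>>COc1cccc(-c2cccc[n+:4]2[O-:2])c1.[CH2:5]=[O:3]`. The step drawn here, read from left to right, is an oxidation of a pyridine at nitrogen to its N-oxide by a dioxirane. The dioxirane `[CH2:5]1[O:2][O:3]1` is a three-membered ring of one carbon and two oxygen atoms. Within it, O2 is bonded to O3 and to C5, and O3 is bonded to C5 as well. In `COc1cccc(-c2cccc[n:4]2)c1`, a pyridine ring carries a methoxyphenyl group on the carbon next to its nitrogen, N4. On the left of the arrow N4 carries no oxygen; on the right, in `COc1cccc(-c2cccc[n+:4]2[O-:2])c1`, it bears O2, with a formal positive charge on N4 and a formal negative charge on O2. What remains of the ring is C5 and O3, drawn as `[CH2:5]=[O:3]`, and O3-C5 gains double-bond character there. O2 is therefore the atom that changes partners: it leaves O3 and C5 and ends on N4. Two matters are open: where the transition state lies on the path, and whether the two breaking bonds go at once or in turn.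

The path is followed through its energy and through the bonds at O2. The charges are IAO charges and the bond orders are of Wiberg's kind, in the IAO basis. Unless something else is named, barriers are counted from the complex of the two partners and given in electronic energy, in the gas phase, at B3LYP-D3(BJ)/def2-SVP. The bonds to look at are those of O2. In the calculation, 3% into the stretch of the path in which the bonds change, the electronic energy at B3LYP-D3(BJ)/def2-SVP in the gas phase stands at 6.3 kcal/mol above the complex of the two partners; N4-O2 is 2.23 Å long (bond order 0.10), O2-O3 is 1.57 Å long (0.86), O2-C5 is 1.37 Å long (0.96).

Where does the transition state lie on the way? The transition state comes at 39% of the stretch of the path in which the bonds change. How high does it stand? The calculation finds a barrier of 13.1 kcal/mol in electronic energy above the complex of the two partners at B3LYP-D3(BJ)/def2-SVP in the gas phase. Beside it stands a barrier of 24.0 kcal/mol in electronic energy above the complex of the two partners at ωB97M-V/def2-TZVP//B3LYP-D3(BJ)/def2-SVP in the gas phase. How far have the bond changes come at that point? Judged by how far the bond changes have come at the transition state, 36% on average (under 40% early, over 60% late), the transition state is early; the per cent of the stretch says where it lies on the way, which is another measure.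

Do O2-O3 and O2-C5 change together or one after the other? Along the path O2-C5 lags behind O2-O3. O2-O3 reaches half of its change at 35% of the stretch of the path in which the bonds change, and O2-C5 reaches half of its change at 61% of that stretch.

The next place to read is again the set of bonds at O2. In the computed path, 74% into the stretch of the path in which the bonds change, the electronic energy at B3LYP-D3(BJ)/def2-SVP in the gas phase stands at 14.9 kcal/mol below the complex of the two partners; N4-O2 is 1.33 Å long (bond order 1.13), O2-O3 is 2.35 Å long (0.09), O2-C5 is 1.83 Å long (0.30). At 74% of that stretch the path is not yet at its end: the energy there lies 17.1 kcal/mol above the minimum at the product end of the path. The full step has a reaction energy of -32.0 kcal/mol in electronic energy between the minima at the two ends of the path at B3LYP-D3(BJ)/def2-SVP in the gas phase.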